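Bonds to settle in `Clc1ccc(/[CH:8]=[S+:9]/[O-:1])cc1.CS[C:7]#[C:4]C>>CS[C:7]1=[C:4](C)[O:1][S:9][C@@H:8]1c1ccc(Cl)cc1`: C8-C7 and O1-C4 form, C8-S9 drops to a single bond, and C7-C4, a triple bond on the left, is a double bond on the right. The step drawn here, read from left to right, is a 1,3-dipolar cycloaddition of a sulfine (a thiocarbonyl oxide) to an alkyne. This sulfine has two forms, and this step starts from the one with the larger group on carbon across from the oxygen; its barrier and reaction energy count from that form alone. Now the partners, one at a time. The sulfine is `Clc1ccc(/[CH:8]=[S+:9]/[O-:1])cc1`: C8 holds one hydrogen and a para-chlorophenyl group, S9 stands between C8 and O1, and the drawing puts a formal plus charge on S9 and a formal minus charge on O1. The alkyne is `CS[C:7]#[C:4]C`, and its two carbons differ: C7 holds a methylthio group, bonded through that group's sulfur, and C4 holds a methyl group. The pairing in the drawing puts the aryl-bearing carbon on the methylthio end of the alkyne and O1 on the methyl end. The product is `CS[C:7]1=[C:4](C)[O:1][S:9][C@@H:8]1c1ccc(Cl)cc1`, a five-membered ring running O1, S9, C8, C7, C4 and back to O1, with both formal charges gone. C8 now has four different groups on it, hydrogen, the aryl ring, S9 and C7, and the product is drawn with one configuration there. The structures are the gas-phase ones throughout, and a solvent model is laid on them in single-point calculations; a barrier is counted from the separated molecules; one level serves throughout, B3LYP-D3(BJ)/def2-SVP, and the energies are electronic. For this step a barrier of 7.0 kcal/mol in the gas phase stands beside one of 10.3 kcal/mol in a conductor-like polarizable continuum model of acetonitrile, and the shift is +3.3 kcal/mol. With 695 steps of this class counted, the median shift of the barrier is +3.1 kcal/mol; eight of ten lie between +1.5 kcal/mol and +4.2 kcal/mol; this step belongs to those counted and lies within that span. Where a further step of this class comes in, the barrier in the conductor-like model of acetonitrile is estimated as the one in the gas phase plus 3.1 kcal/mol, plus or minus 1.6 kcal/mol, the farthest that the span runs from its median; the margin takes up the spread of the shift: how near a continuum model comes to a real solvent is another matter; with 1.6 kcal/mol of margin on 3.1 kcal/mol, eight cases of ten share the sign of the shift, while its size runs from +1.5 kcal/mol to +4.2 kcal/mol. With this step's own numbers the rule reads 7.0 kcal/mol plus 3.1 kcal/mol, or 10.1 kcal/mol; computed in the conductor-like model of acetonitrile, the barrier is 10.3 kcal/mol, a distance of 0.2 kcal/mol, inside the margin; the barrier in the gas phase, left as it is, lies 3.3 kcal/mol from the value computed in the conductor-like model of acetonitrile. A basis as small as def2-SVP describes oxidised sulfur poorly. B3LYP-D3(BJ)/def2-SVP puts this step's gas-phase barrier too low: on the same geometries ωB97M-V/def2-TZVP gives 16.4 kcal/mol.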